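A methoxymethyl group and a carbonyl group sit on neighbouring ring atoms in the step drawn as `COC[C:5]1=[CH:7][CH2:3][C:9]1=O>>COC[C:5]([CH:7]=[CH2:3])=[C:9]=O`. C5 carries the methoxymethyl group, joined through that group's methylene carbon, and has no hydrogen of its own. C9, next to it, is the carbonyl carbon. C7, the other ring neighbour of C5, bears one hydrogen and shares the ring's double bond with C5. C3 bears two hydrogens and links C7 to C9 by single bonds. The reactant `COC[C:5]1=[CH:7][CH2:3][C:9]1=O` is a cyclobutenone: a four-membered carbon ring that holds one carbon-carbon double bond and one ketone group. The product `[CH2:3]=[CH:7][C:5](=[C:9]=O)COC` has no ring. It is a vinylketene, an open chain in which C9 stands between C5 and oxygen with a double bond to each, and C7 and C3 form a vinyl group on C5.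

Going through the two drawings atom by atom gives the list of changes. One bond is cut: C9-C3 breaks, and this opens the ring. No new connection appears between atoms, and no hydrogen moves: C3 keeps two and C7 keeps one. The remaining changes are changes of order along the same carbon skeleton. C9-C5 rises to a double bond, which completes the ketene unit. C7-C3 rises to a double bond, which gives the vinyl group its methylene end. C5-C7 drops to a single bond, and the ring's double bond as drawn is gone. The methoxymethyl group keeps all its connections, and the carbon-oxygen double bond at C9 is drawn on both sides. How high is the barrier to this ring opening?

Energies are electronic, at B3LYP-D3(BJ)/def2-SVP; the barrier is counted from the minimum at the reactant end of the path; each number in a solvent rests on single points at the gas-phase geometries and is set against the gas phase; 0.5 kcal/mol or less counts as about the same. The calculation gives this ring opening a barrier of 25.4 kcal/mol in the gas phase. Acetonitrile raises the barrier by 1.1 kcal/mol in the conductor-like model and raises it by 1.9 kcal/mol in SMD. Toluene raises the barrier by 0.6 kcal/mol in the conductor-like model and raises it by 1.7 kcal/mol in SMD. In the conductor-like model the barrier comes out about the same in acetonitrile and in toluene: 0.5 kcal/mol apart. By charge is meant the IAO charge. The labelled atoms are the ring carbons C3, C5, C7 and C9 of the drawn reactant, and the bonds that change at them are C9-C3, C9-C5, C7-C3 and C5-C7. The labelled atoms bear about as much charge, whatever its sign, at the transition state as at the reactant end of the path. In every 100 steps computed alike whose labelled atoms bear about as much charge, signs aside, at the transition state, acetonitrile in the conductor-like model lowers the barrier in 51, raises it in 16 and leaves it about the same in 33: this step belongs to the 16 with the higher barrier; in SMD acetonitrile raises this step's barrier.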